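Which bonds have to be made and broken in `C[C:9](C)=[S+:3][O-:1].CO/[CH:2]=[CH:4]/C=O>>CO[C@H:2]1[C:9](C)(C)[S:3][O:1][C@@H:4]1C=O`, and what is each molecule on the two sides of the step?

As drawn, from left to right, this step is a 1,3-dipolar cycloaddition of a sulfine (a thiocarbonyl oxide) to an alkene.

C9-C2 and O1-C4 have to be made, and no bond breaks as drawn. C9-S3 drops to a single bond, and C2-C4 drops to a single bond.

Two molecules stand on the left. The sulfine is built on C9, which bears two methyl groups and is doubly bonded to S3; S3 carries the formal positive charge and is singly bonded to O1, which carries the formal negative charge. The alkene has a hydrogen and a methoxy group on C2 and a hydrogen and a formyl group on C4, with the methoxy and formyl groups trans across C2-C4 as drawn.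

One molecule stands on the right: an uncharged five-membered ring running C2, C9, S3, O1, C4 and back to C2. Its substituents are the two methyl groups on C9, the methoxy group on C2 and the formyl group on C4. C2 and C4 each bear one hydrogen and are stereocentres, while S3 and O1 bear no substituent.

All energies are electronic energies in the gas phase; one set of geometries, optimised at B3LYP-D3(BJ)/def2-SVP, serves both levels; by reaction energy is meant the difference between the separate, relaxed molecules of the two sides.

The reaction energy of this step is -27.5 kcal/mol at B3LYP-D3(BJ)/def2-SVP, -9.2 kcal/mol at B3LYP-D3(BJ)/def2-TZVP, a shift of +18.3 kcal/mol.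

Among the 512 steps counted for this class, the median shift is +18.3 kcal/mol and eight of ten fall between +17.3 kcal/mol and +19.8 kcal/mol; this step, one of those counted, lies inside that span.

For a further step in this class, the estimate of the reaction energy at B3LYP-D3(BJ)/def2-TZVP is the value at B3LYP-D3(BJ)/def2-SVP plus 18.3 kcal/mol, usually to within 1.5 kcal/mol, as far as that span reaches from the median; that margin is on the change of level alone.

On this step -27.5 kcal/mol plus 18.3 kcal/mol gives -9.2 kcal/mol, which is the value computed at B3LYP-D3(BJ)/def2-TZVP to the tenth.

How often such an estimate holds was counted on some computed cases of the class; for further cases it may hold less often.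

On the same geometries the more reliable ωB97M-V/def2-TZVP gives this step a reaction energy of -21.8 kcal/mol.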